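Question: for the step `C1C[N+:3]([O-:4])=[CH:9]C1.CC(=O)OC[C:7]#[C:6]C>>CC(=O)OC[C:7]1=[C:6](C)[C@H:9]2CCC[N:3]2[O:4]1`, how high is the barrier, and what does the transition state look like?

The forecaster thought that C9, N3 and O4 would act as a three-atom dipole and that this dipole would add across the triple bond. The step drawn here, read from left to right, is a 1,3-dipolar cycloaddition of a nitrone to an alkyne. To fix the names, partner A is `[O-:4][N+:3]1=[CH:9]CCC1`, which bears N3, O4 and C9, and partner B is `C[C:6]#[C:7]COC(C)=O`, which bears C6 and C7. In the drawing of partner A, a ring of five atoms holds N3 and C9, C9 stands in a double bond to N3, and N3 bears a formal positive charge and the formally negative O4. In partner B, C6 carries a methyl group and C7 an acetoxymethyl group. C9-C6 forms and O4-C7 forms, so a new ring of five atoms closes on the old ring and shares C9 and N3 with it. C6-C7 is a triple bond on the left and a double bond on the right, and C9-N3 goes from a double bond to a single bond.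

The forecaster reasoned that the alkyne would be a poor partner compared with activated alkenes. It thought that bending both alkyne carbons away from their linear geometry would cost distortion energy. It reasoned that a nitrone would be a reactive dipole all the same. The forecaster concluded that these opposing points would settle the height of the barrier. For the geometry, the forecaster mistook the carbon for the nucleophilic end, which in a nitrone is the oxygen, and so reasoned that the nitrone carbon would lead and that the oxygen would follow. It expected the C9-C6 distance to be the shorter of the two. The forecaster judged that both distances would remain far from their final values and that the alkyne would be only partly bent. It concluded that the transition state should lie early on the path.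

Now the calculation. The path has a single stage. The optimised saddle point has C9-C6 at 2.17 Å at the transition state. The forecast of 2.20 Å for C9-C6 came out 0.03 Å too long, which counts as a hit. On the oxygen side, the same structure has O4-C7 at 2.11 Å. The forecast of 2.32 Å for O4-C7 came out 0.21 Å too long. The expectation that C9-C6 would be shorter than O4-C7 did not hold. The ring of the product closes with C9-C6 at 1.51 Å at the product end of the path and O4-C7 at 1.36 Å.

Bond orders are Wiberg bond orders in the IAO basis and charges are IAO charges, at B3LYP-D3(BJ)/def2-SVP. The saddle point carries a bond order of 0.35 for C9-C6 at the transition state and a bond order of 0.31 for O4-C7. The same structure also carries a bond order of 2.41 for C6-C7, a bond order of 1.35 for C9-N3 and a bond order of 1.24 for O4-N3. In terms of progress, C9-C6 has made 36% of its change in bond order, and O4-C7 has made 29% of its change in bond order. The two forming bonds have made 32% of their change in bond order on average. The blind forecast that the transition state would be early holds: the transition state is early.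

The energies come next, and the level is M06-2X/def2-TZVP//B3LYP-D3(BJ)/def2-SVP in the gas phase, the energies are given in electronic energy and a barrier is counted from the separated molecules, unless something else is named. The orbitals of the separate molecules open this part: partner A has the HOMO of partner A at -5.8 eV at B3LYP-D3(BJ)/def2-SVP and the LUMO of partner A at -0.4 eV at B3LYP-D3(BJ)/def2-SVP. Partner B has the HOMO of partner B at -7.1 eV at B3LYP-D3(BJ)/def2-SVP and the LUMO of partner B at 0.2 eV at B3LYP-D3(BJ)/def2-SVP. Across the pair, the gap from the HOMO of partner A to the LUMO of partner B at B3LYP-D3(BJ)/def2-SVP, 6.0 eV, is smaller than the gap from the HOMO of partner B to the LUMO of partner A at B3LYP-D3(BJ)/def2-SVP, 6.7 eV. At the saddle point the charge is shared out accordingly: partner A has given up 0.05 e of charge at the transition state, and partner B has taken up 0.05 e of charge at the transition state. Bending the partners into shape has its price: the electronic distortion energy of partner B at B3LYP-D3(BJ)/def2-SVP in the gas phase, 12.3 kcal/mol, is smaller than that of partner A, 13.9 kcal/mol. Against that stands an electronic interaction energy of -18.7 kcal/mol between the two distorted partners at the transition state at B3LYP-D3(BJ)/def2-SVP in the gas phase. The step as a whole comes with a -47.3 kcal/mol reaction energy between the separate, relaxed molecules of the two sides, in electronic energy at M06-2X/def2-TZVP//B3LYP-D3(BJ)/def2-SVP in the gas phase. A first figure for the climb is a 7.6 kcal/mol barrier above the separated molecules, in electronic energy at B3LYP-D3(BJ)/def2-SVP in the gas phase. The height the question asks for is a 13.9 kcal/mol barrier above the separated molecules, in electronic energy at M06-2X/def2-TZVP//B3LYP-D3(BJ)/def2-SVP in the gas phase. The blind forecast of 15.0 kcal/mol for the barrier in electronic energy above the separated molecules at M06-2X/def2-TZVP//B3LYP-D3(BJ)/def2-SVP in the gas phase came out 1.1 kcal/mol too high, which counts as a hit.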